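`O=[C:2]1[CH2:3][C:9](Cl)=[CH:7][C@H:5](c2ccccc2)[O:6]1>>O=[C:2]=[O:6].Cl[C:9](=[CH2:3])/[CH:7]=[CH:5]/c1ccccc1`

`CC(=O)[C:9]1=[CH:7][C@H:5](c2ccccc2)[O:6][C:2](=O)[CH2:3]1>>CC(=O)[C:9](/[CH:7]=[CH:5]/c1ccccc1)=[CH2:3].O=[C:2]=[O:6]`

The two reactions shown share their class: either one, taken from left to right as drawn, is a retro-hetero-Diels-Alder loss of carbon dioxide from a 3,6-dihydro-2-pyranone to a diene.

The chloro member and the acetyl member share one frame. On the left-hand side of each stands a single six-membered ring, running C2, C3, C9, C7, C5, O6 and back to C2. C2 is a carbonyl carbon, C3 is a methylene carbon, C5 bears a hydrogen and a phenyl group, and a double bond joins C9 and C7. On the right-hand side of each stand two molecules: carbon dioxide, built from C2, O6 and the carbonyl oxygen on C2, and an open-chain diene with C3, C9, C7 and C5 in a row, C3 as its methylene end and the phenyl group on C5.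

The ring is gone on the right-hand side. C3-C2 breaks, and C5-O6 breaks. C3-C9 rises to a double bond, C7-C5 rises to a double bond, O6-C2 rises to a double bond, and C9-C7 drops to a single bond.

One group is changed. The chloro member has a chlorine atom on C9, and the acetyl member has an acetyl group there, bound through its carbonyl carbon. On both sides that group stands on C9, an atom in two of the bonds that change, C3-C9 and C9-C7. C9 is also next to C3, one end of the broken C3-C2, and on the right-hand side it is an inner carbon of the diene.

Reactants and products keep the structures optimised at B3LYP-D3(BJ)/def2-SVP, at whichever level their energy is computed; a difference of 1.0 kcal/mol or less is too close to call; above that, the lower reaction energy is the more negative or less positive one; both reaction energies are defined alike: the difference between the separate, relaxed molecules of the two sides, with the left-hand side subtracted; gas phase and electronic energy are common to the four reaction energies.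

The chloro member has a reaction energy of -9.0 kcal/mol at B3LYP/def2-SVP, the acetyl member one of -5.4 kcal/mol: a difference of 3.6 kcal/mol, and the chloro member lies lower.

At B3LYP-D3(BJ)/def2-SVP the reaction energy of the chloro member is -3.4 kcal/mol and that of the acetyl member 0.9 kcal/mol; the two differ by 4.3 kcal/mol, with the chloro member the lower.

Run the acetyl member's reaction forwards and the chloro member's backwards, on paper: the energy of that exchange is the acetyl member's reaction energy less the chloro member's.

The chloro member's reaction energy shifts by +5.6 kcal/mol between B3LYP/def2-SVP and B3LYP-D3(BJ)/def2-SVP; the acetyl member's shifts by +6.3 kcal/mol; the difference reads +3.6 kcal/mol at B3LYP/def2-SVP and +4.3 kcal/mol at B3LYP-D3(BJ)/def2-SVP and so changes by 0.7 kcal/mol.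

For this class the count runs over 387 pairs, which draw on 306 reactions: one reaction energy shifts by 4.5 kcal/mol and a pair's difference by 0.4 kcal/mol (median sizes); in eight pairs out of ten the difference changes by 0.9 kcal/mol at most; 276 pairs can be ranked at B3LYP/def2-SVP, and at B3LYP-D3(BJ)/def2-SVP the ranking is unchanged in 258, reversed in none and lost, as too close, in 18; that count includes this pair.

In the case of one more pair from this class, take the difference as it stands at B3LYP/def2-SVP and use that value at B3LYP-D3(BJ)/def2-SVP: eight pairs out of ten stay within 0.9 kcal/mol; the ranking is kept in 258 of 276 ranked pairs; for a single reaction energy the median shift is 4.5 kcal/mol, two times the difference's 0.4 kcal/mol or more; the accuracy of either level is not what these counts test.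

In this pair the difference changes by 0.7 kcal/mol, within the rule's 0.9 kcal/mol; the chloro member stays the lower member, at B3LYP/def2-SVP and at B3LYP-D3(BJ)/def2-SVP.

How often such an estimate holds was counted on some computed cases of the class; for further cases it may hold less often.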